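Let us start with what sits where in `O=[C:1]1[CH:2]=[C:4](C(F)F)[C@H:7]1Cl>>O=[C:1]=[CH:2]/[C:4](C(F)F)=[CH:7]/Cl`. The reactant has a four-membered ring, and you can walk round it atom by atom. C1 carries the carbonyl oxygen. C2 carries one hydrogen and is double-bonded to C4. C4 carries the difluoromethyl group. C7 carries chlorine and one hydrogen, and it closes the ring back to C1. Now look across the arrow. As drawn, from left to right, this step is an electrocyclic ring opening of a cyclobutenone to a vinylketene. C1-C7 breaks. C1-C2 rises to a double bond, C4-C7 rises to a double bond, and C2-C4 drops to a single bond. In the drawn product, chlorine still sits on C7 and the difluoromethyl group still sits on C4.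

So how high is the barrier to this opening? That sounds like one question, but you have to ask two others along with it. Which kind of energy do you mean? Which level of theory do you mean? We will take them in turn, and the saddle point stays the same one all the way through.

Let us fix our terms: what follows is electronic energy at ωB97M-V/def2-TZVP on geometries from B3LYP-D3(BJ)/def2-SVP in the gas phase wherever nothing else is named, with each barrier counted from the minimum at the reactant end of the path. For this opening, the calculation finds a 24.8 kcal/mol barrier in electronic energy above the minimum at the reactant end of the path at ωB97M-V/def2-TZVP//B3LYP-D3(BJ)/def2-SVP in the gas phase.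

Now walk along the kinds of energy, starting from that bare electronic value. Zero-point energy is the vibrational energy a molecule keeps even in its lowest vibrational state. What does it do here? With that term included, the step has a 23.2 kcal/mol barrier in electronic energy with zero-point energy above the minimum at the reactant end of the path at ωB97M-V/def2-TZVP//B3LYP-D3(BJ)/def2-SVP in the gas phase. What about enthalpy? The same saddle point comes with a 23.3 kcal/mol barrier in enthalpy above the minimum at the reactant end of the path at ωB97M-V/def2-TZVP//B3LYP-D3(BJ)/def2-SVP in the gas phase. And free energy? Here you have a 23.0 kcal/mol barrier in free energy (harmonic, 1 atm) above the minimum at the reactant end of the path at ωB97M-V/def2-TZVP//B3LYP-D3(BJ)/def2-SVP in the gas phase. How does that passage look at the level of the geometries themselves? There, going from electronic energy to free energy (harmonic, 1 atm) at B3LYP-D3(BJ)/def2-SVP in the gas phase lowers the barrier, counted from the minimum at the reactant end of the path, by 1.8 kcal/mol.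

Next come the low modes. Handle them by the other treatment and you reach a 23.1 kcal/mol barrier in free energy (low modes after Grimme, 1 atm) above the minimum at the reactant end of the path at ωB97M-V/def2-TZVP//B3LYP-D3(BJ)/def2-SVP in the gas phase. Does the standard state matter? For the harmonic treatment you get a 23.0 kcal/mol barrier in free energy (harmonic, 1 M) above the minimum at the reactant end of the path at ωB97M-V/def2-TZVP//B3LYP-D3(BJ)/def2-SVP in the gas phase. For the low-mode treatment you get a 23.1 kcal/mol barrier in free energy (low modes after Grimme, 1 M) above the minimum at the reactant end of the path at ωB97M-V/def2-TZVP//B3LYP-D3(BJ)/def2-SVP in the gas phase.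

Now go back to electronic energy, keep the geometries, and change the level. Here are all five side by side: on the geometries optimised at B3LYP-D3(BJ)/def2-SVP, the saddle point's and those of the minima on both sides, the barrier in electronic energy above the minimum at the reactant end of the path in the gas phase comes to 21.3 kcal/mol at B3LYP-D3(BJ)/def2-SVP, 24.1 kcal/mol at M06-2X/def2-TZVP, 22.9 kcal/mol at PBE0-D3(BJ)/def2-TZVP, 24.9 kcal/mol at ωB97X-D/def2-TZVP and 24.8 kcal/mol at ωB97M-V/def2-TZVP. Where does each one sit relative to the level of the geometries? Take the three shifts one by one. Set against B3LYP-D3(BJ)/def2-SVP, M06-2X/def2-TZVP//B3LYP-D3(BJ)/def2-SVP raises the barrier, counted from the minimum at the reactant end of the path, by 2.7 kcal/mol, both in electronic energy in the gas phase. Then, set against B3LYP-D3(BJ)/def2-SVP, PBE0-D3(BJ)/def2-TZVP//B3LYP-D3(BJ)/def2-SVP raises the barrier, counted from the minimum at the reactant end of the path, by 1.6 kcal/mol, both in electronic energy in the gas phase. Finally, set against B3LYP-D3(BJ)/def2-SVP, ωB97X-D/def2-TZVP//B3LYP-D3(BJ)/def2-SVP raises the barrier, counted from the minimum at the reactant end of the path, by 3.5 kcal/mol, both in electronic energy in the gas phase.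

Where does the step lead? The opening shows a reaction energy in electronic energy between the minima at the two ends of the path at B3LYP-D3(BJ)/def2-SVP in the gas phase that comes to -6.8 kcal/mol. The step has a reaction energy in electronic energy between the minima at the two ends of the path at ωB97M-V/def2-TZVP//B3LYP-D3(BJ)/def2-SVP in the gas phase that comes to -3.8 kcal/mol.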